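Start at the reactant end, where the two partners are still separate molecules. One is `C/[N+:9]([CH2-:1])=[CH:2]\C#N`. Its positively charged nitrogen N9 carries a methyl group and sits between two carbons: the methylene carbon C1, drawn with the negative charge, and C2, drawn with a double bond to nitrogen and bearing the cyano group. The other partner is the chloroalkyne `Cl[C:7]#[CH:8]`, with chlorine on C7 and a hydrogen on C8.

The product is `C[N:9]1[CH2:1][C:7](Cl)=[CH:8][C@@H:2]1C#N`, a five-membered ring made of one nitrogen and four carbons. Reading the labels across the arrow tells what must happen. C1-C7 forms, joining the methylene carbon to the carbon that holds chlorine. C2-C8 forms, joining the carbon with the cyano group to the unsubstituted alkyne carbon. C8-C7, the triple bond of the alkyne, drops to a double bond inside the new ring, and the C2-N9 double bond drops to a single bond. The formal charges on N9 and C1 are gone in the product, and C2 becomes a stereocentre.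

That leaves the questions a drawing cannot settle. How high is the climb? Where along the path does the transition state lie? How does each of the two new bonds stand there? Does the ring close in a single pass, or is there a stop on the way?

Two conventions come before any number. For the bonds, bond orders are Wiberg bond orders in the IAO basis. For the energies, energies are given in electronic energy at B3LYP-D3(BJ)/def2-SVP in the gas phase, unless something else is named, and a barrier is counted from the complex of the two partners.

The place to look at the start is the pair of gaps between the ends of the two partners, C1 facing C7 and C2 facing C8. In the calculation, 1% into the stretch of the path in which the bonds change, the electronic energy at B3LYP-D3(BJ)/def2-SVP in the gas phase stands at 2.8 kcal/mol above the complex of the two partners; C2-C8 is 2.80 Å long (bond order 0.05), C1-C7 is 2.79 Å long (0.05).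

Next comes the top of the hill and its position. According to the computed path, the transition state comes at 26% of the stretch of the path in which the bonds change. In terms of bond making, judged by how far the bond changes have come, the transition state is early. For the two new bonds at that point, C1-C7 and C2-C8 are about equally far along at the transition state. The climb itself comes out as a 5.8 kcal/mol barrier in electronic energy above the complex of the two partners at B3LYP-D3(BJ)/def2-SVP in the gas phase. Single-point energies on the same geometries give a 7.1 kcal/mol barrier in electronic energy above the complex of the two partners at ωB97M-V/def2-TZVP//B3LYP-D3(BJ)/def2-SVP in the gas phase.

Is there a resting place beyond the top, a species with only one of the two bonds made? On that question, the path runs in one stage.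

Each new bond has its own midpoint on the way to the ring. For the bond at the cyano-bearing carbon, C2-C8 reaches half of its change at 53% of the stretch of the path in which the bonds change. For the bond at the chlorine-bearing carbon, C1-C7 reaches half of its change at 44% of that stretch.

What remains is to look at the ring on the product side of the hill, again at the same two contacts and at the energy that goes with them. There, 75% into the stretch of the path in which the bonds change, the electronic energy at B3LYP-D3(BJ)/def2-SVP in the gas phase stands at 34.4 kcal/mol below the complex of the two partners; C2-C8 is 2.06 Å long (bond order 0.70), C1-C7 is 1.64 Å long (0.91).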